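Start with what the two paths share: the same two molecules. On one side you have `C1CC1[N+:9](=[CH2:4])[O-:6]`. Look at its nitrogen: N9 carries a cyclopropyl ring, a double bond to the methylene carbon C4 and a single bond to O6, with a formal positive charge on N9 and a formal negative charge on O6. On the other side you have `c1ccc(C[C:7]#[CH:2])nc1`. Its triple bond joins C7 and C2. C7 carries a methylene bridge to a pyridine ring, and C2 carries a hydrogen.

What do the two partners do with each other? The chain C4, N9, O6 stays linked, and the pair C7, C2 closes it at both ends. Each product is a five-membered ring. On both paths two new bonds form, C4-N9 drops to a single bond, and the triple bond ends up as the double bond of the ring. The cyclopropyl ring and the pyridine ring are onlookers: neither of them holds a bond that forms.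

Where, then, is the fork? It lies in the pairing of the ends. You can see it if you follow C4 and O6. Each of them finds a carbon of the triple bond on both paths, and the question is which carbon. On the substituted carbon at oxygen path, C4-C2 forms and O6-C7 forms, and the carbon with the bridge ends up bound to oxygen in `[CH:2]1=[C:7](Cc2ccccn2)[O:6][N:9](C2CC2)[CH2:4]1`. On the substituted carbon at carbon path, C4-C7 forms and O6-C2 forms, and that carbon ends up bound to C4 in `C1=C(Cc2ccccn2)CN(C2CC2)O1`.

That leaves three things open. How far have the new bonds come at each transition state? How high is each barrier? And what do the two products show? Let us take them in turn.

At each transition state the reacting atoms form a ring of five atoms. To say how far a bond has come, you need a measure, and here it is this: bond orders are Wiberg bond orders in the IAO basis, at B3LYP-D3(BJ)/def2-SVP. Take the pairing of O6 with C7 now. The optimised structure has lengths of 2.11 Å for C4-C2 and 2.25 Å for O6-C7 at the transition state of the substituted carbon at oxygen path. C4-C2 stands at 38% of its change in bond order, and O6-C7 stands at 25% of its change in bond order.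

Now turn the triple bond round, and pair O6 with C2. Here the saddle point has lengths of 2.12 Å for C4-C7 and 2.12 Å for O6-C2 at the transition state of the substituted carbon at carbon path. C4-C7 stands at 37% of its change in bond order, and O6-C2 stands at 30% of its change in bond order. Where does that put the two saddle points along their paths? The transition state is early in both paths.

On to the energies, and you need their setting in front of you. The setting, unless another is named: electronic energy, ωB97M-V/def2-TZVP//B3LYP-D3(BJ)/def2-SVP, the gas phase, with a barrier measured from the separated molecules. How high are the two barriers? In the calculation, the barrier in electronic energy above the separated molecules at ωB97M-V/def2-TZVP//B3LYP-D3(BJ)/def2-SVP in the gas phase on the substituted carbon at oxygen path, 13.3 kcal/mol, and that on the substituted carbon at carbon path, 14.0 kcal/mol, are about the same. How wide is the gap between them? The barrier in electronic energy above the separated molecules at ωB97M-V/def2-TZVP//B3LYP-D3(BJ)/def2-SVP in the gas phase of the substituted carbon at carbon path and that of the substituted carbon at oxygen path lie 0.7 kcal/mol apart, which counts as about the same. Can you name one path over the other on these figures? The substituted carbon at oxygen path and the substituted carbon at carbon path lie too close to name a winner.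

What about the two rings themselves? The reaction energy in electronic energy between the separate, relaxed molecules of the two sides at ωB97M-V/def2-TZVP//B3LYP-D3(BJ)/def2-SVP in the gas phase on the substituted carbon at oxygen path, -52.1 kcal/mol, is lower than that on the substituted carbon at carbon path, -49.8 kcal/mol.

The method that produced the geometries has barriers of its own, and you can set them beside the ones you have just seen. The barrier in electronic energy above the separated molecules at B3LYP-D3(BJ)/def2-SVP in the gas phase on the substituted carbon at oxygen path, 7.5 kcal/mol, and that on the substituted carbon at carbon path, 8.4 kcal/mol, are about the same.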